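`CC[C:7](=[O:5])/[C:1](c1cccnc1)=[C:4](/C)[O:9][SiH3:2]>>CC/[C:7]([O:5][SiH3:2])=[C:1](\c1cccnc1)[C:4](C)=[O:9]`

`CC[C:7](=[O:5])/[C:1](OC(C)=O)=[C:4](/C)[O:9][SiH3:2]>>CC/[C:7]([O:5][SiH3:2])=[C:1](\OC(C)=O)[C:4](C)=[O:9]`

As drawn, from left to right, either reaction is a 1,5-shift of a silyl group between the two oxygens of a silyl enol ether of a 1,3-dicarbonyl compound.

The two structures differ in one group, the substituent on C1. The 3-pyridyl member carries there a six-membered ring with one nitrogen, joined to C1 through a ring carbon separated from the ring nitrogen by one further carbon; the acetoxy member carries an acetoxy group, joined to C1 through its single-bonded oxygen. Each reactant is built on the chain O5-C7-C1-C4-O9. C7 is a ketone carbon, double-bonded to O5 and bearing an ethyl group. C4 bears a methyl group and O9, and a double bond joins it to C1. The silyl group, with its silicon atom Si2, sits on O9. In both members the O5-Si2 bond forms and the O9-Si2 bond breaks. Along the chain, O5-C7 drops to a single bond, C7-C1 rises to a double bond, C1-C4 drops to a single bond and C4-O9 rises to a double bond. The changed group stands on C1, the middle atom of the chain, which belongs to neither O5-Si2 nor O9-Si2; C1 lies two bonds from O5 and two bonds from O9. Each product is again a silyl enol ether, now with silicon on O5: C7 carries the ethyl group, O5 and a double bond to C1, while C4 is a ketone carbon with its methyl group and O9.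

Gaps of 1.0 kcal/mol or less are left uncalled; one set of geometries, from B3LYP-D3(BJ)/def2-SVP, serves both levels; either member's barrier starts from the reactant at its lowest located minimum; electronic energy and the gas phase apply to every barrier here. At M06-2X/def2-TZVP, the 3-pyridyl member has a barrier of 5.5 kcal/mol and the acetoxy member one of 6.7 kcal/mol, a gap of 1.2 kcal/mol with the 3-pyridyl member as the lower. The barriers at ωB97M-V/def2-TZVP are 4.9 kcal/mol for the 3-pyridyl member and 5.7 kcal/mol for the acetoxy member; with 0.8 kcal/mol between the two, the barriers are too close to call. The change from M06-2X/def2-TZVP to ωB97M-V/def2-TZVP moves the 3-pyridyl member's barrier by -0.6 kcal/mol and the acetoxy member's by -1.0 kcal/mol; the acetoxy member's barrier less the 3-pyridyl member's makes a gap of +1.2 kcal/mol before the change and of +0.8 kcal/mol after, a move of 0.4 kcal/mol. Taking the counted pairs of the class together, 42 pairs of 51 reactions, the same change of level moves a barrier by 1.4 kcal/mol in the median and a pair's gap by 0.2 kcal/mol, sizes without sign; eight of ten gaps move by 0.5 kcal/mol or less; of the 22 pairs whose gap is called at M06-2X/def2-TZVP, the order at ωB97M-V/def2-TZVP is the same in 16, the reverse in none and too close to call in 6; this pair is among those counted. Turning to a further pair of the class, the gap at ωB97M-V/def2-TZVP is usually found within 0.5 kcal/mol of the gap at M06-2X/def2-TZVP; the barriers themselves move at least twice as far: 1.4 kcal/mol in the median against 0.2 kcal/mol; how true either level is lies outside these numbers. For this pair the gap's move is 0.4 kcal/mol: within the 0.5 kcal/mol that covers eight cases of ten; the order of the two is called at M06-2X/def2-TZVP and too close to call at ωB97M-V/def2-TZVP.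

How often such an estimate holds was counted on some computed cases of the class; for further cases it may hold less often.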